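I start with what the forecaster could see: the drawn structures, the bonds that change, the level and the medium. It could see no number of the calculation. So I look at the drawing too.

`c12c(cc[c:7](c1)[C:9]1CCCC1)[C@H](O)[C@@H](CCc1ccccc1)CO2.COC([CH:6]=[CH2:8])=O>>C1[C:9](CCC1)([CH2:8][CH:6]C(=O)OC)[c:7]1ccc2c(c1)OC[C@@H]([C@H]2O)CCc1ccccc1`

The drawing shows an addition of a carbon radical to an alkene with an acceptor group.

I read the drawing atom by atom. C9 belongs to a five-membered carbon ring, and C7 of the benzene ring is bonded to it. In the methyl acrylate, C6 carries the ester group and C8 is the methylene end. C9-C8 forms, and C8-C6 falls to a single bond. In the product as drawn, C9 has four carbon neighbours. I have two questions. How high is the barrier? How long is C9-C8 at the saddle?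

Now the forecaster's reasoning on the barrier. The forecaster reasoned that the radical at C9 would be nucleophilic because it has two alkyl substituents and an aryl ring. It reasoned that the acrylate would be electron-poor, so polar effects should lower the barrier. The forecaster argued that delocalisation into the ring should stabilise the radical strongly. That stabilisation should be largely lost on addition. The forecaster thought the new quaternary centre would add a cost of its own. It thought the tied-back cyclopentyl ring would cost less than an open tertiary centre. The remote alcohol and the phenylethyl side chain should play little part. Going to free energy should add to the electronic barrier, because the partners would lose soft modes at the transition state.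

On the length, the forecaster reasoned that a less exothermic addition should not have a very early transition state. It expected a reactant-like one all the same, given the driving force. It thought the substitution at C9 would keep the partners somewhat apart.

Now I turn to the calculation, and barriers start from the complex of both partners, as gas-phase free energy (low modes treated after Grimme, at 298 K and 1 atm). A neural network potential named OrbMol v2 gave coordinates and energies.

I take the energy question now. The step has a barrier that comes to 17.9 kcal/mol. The blind forecast of 12.0 kcal/mol for the barrier ended up 5.9 kcal/mol too low. Next comes a reaction energy of -1.2 kcal/mol between the minima at either end. A single arrangement and conformer of the partners was followed, and a lower one may exist.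

Now the geometry, one picture at a time. The alkene and the ring bond give a C8-C6 distance of 1.33 Å at the start of the path, beside C7-C9 of length 1.41 Å at the path's reactant end. The other side gives C8-C6 of length 1.48 Å in the path's last minimum, with C7-C9 of length 1.52 Å at the path's product end and C9-C8 measuring 1.56 Å at the path's product end. Then I look at the saddle point, which has C8-C6 measuring 1.37 Å at the saddle and C7-C9 measuring 1.45 Å at the saddle point. That leaves the new bond, with C9-C8 of length 2.15 Å at the saddle. The guess of 2.29 Å for C9-C8 turned out 0.14 Å too long. The potential was built to copy ωB97M-V in def2-TZVPD. Not drawn is a hydrogen bond at the start, from a hydroxyl hydrogen of the substrate to a carbonyl oxygen of the methyl acrylate.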